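Bonds to break in `O=[C:1]1[O:4][C@H:3]2[CH:9]=[CH:7][C@:11]1(F)[C:6](C1CC1)=[CH:5]2>>O=[C:1]=[O:4].F[c:11]1[cH:7][cH:9][cH:3][cH:5][c:6]1C1CC1`: C11-C1 and C3-O4, and no new bond joins atoms that start apart. The step drawn here, read from left to right, is a retro-Diels-Alder loss of carbon dioxide from the bicyclic adduct of a 2-pyrone and an alkyne. The reactant `O=[C:1]1[O:4][C@H:3]2[CH:9]=[CH:7][C@:11]1(F)[C:6](C1CC1)=[CH:5]2` is a bicycle with bridgeheads C3 and C11, joined by three bridges of two atoms each: the lactone pair C1 and O4, the pair C7 and C9 with their double bond, and the pair C6 and C5 with theirs. Any two bridges with the bridgeheads make a six-membered ring. C11 holds the fluorine and the carbonyl carbon C1; C3 holds a hydrogen and the ring oxygen O4. C6, the neighbour of C11, holds a cyclopropyl group. C1 comes away with both oxygens as `O=[C:1]=[O:4]`, and O4-C1 rises to a double bond. New in `F[c:11]1[cH:7][cH:9][cH:3][cH:5][c:6]1C1CC1` is the benzene ring of C11, C7, C9, C3, C5 and C6, where C11 now bears fluorine as its one substituent and C3 a hydrogen alone.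

Geometries from B3LYP-D3(BJ)/def2-SVP; on them electronic energies in the gas phase, barriers from the reactant at its lowest located minimum. -2.5 kcal/mol: by so much this step's barrier moves from B3LYP-D3(BJ)/def2-SVP, 13.0 kcal/mol, to B3LYP-D3(BJ)/def2-TZVP, 10.5 kcal/mol. For that change the class's median is -1.6 kcal/mol over 357 steps computed alike; eight of ten lie between -2.0 kcal/mol and -1.3 kcal/mol; this step lies under the lower end of that span. Take the barrier at B3LYP-D3(BJ)/def2-SVP of a next step computed alike and add the median of its class; the barrier at B3LYP-D3(BJ)/def2-TZVP should lie within 0.4 kcal/mol of that: in the class itself that held for eight of ten or more of the steps. Left as it stands, this step's 13.0 kcal/mol at B3LYP-D3(BJ)/def2-SVP lies 2.5 kcal/mol from its barrier at B3LYP-D3(BJ)/def2-TZVP; once the median is added the distance is 0.9 kcal/mol (the sum: 11.4 kcal/mol): outside the allowance. This step is one of the 357 steps counted.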